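What could the forecaster see, and what not? It had the drawn structures, the list of bonds that change and the question asked of it. It had no energy, no length and no charge. A sceptic starts from the same place, with the step as drawn: `[H]/N=[C:6](\N)[N:9](O)[NH:2]/[CH:1]=[CH:7]\N>>[H]/N=[C:6](\N)[C@H:7](N)/[CH:1]=[NH+:2]\[N-:9]O`.

What can be read off this drawing? C6 carries an imine nitrogen, an amino group and N9. N9 carries a hydroxyl group and is joined to N2. N2 stands on C1, and C1 is double-bonded to C7, which bears a second amino group. C6-C7 forms and N9-C6 breaks. C1-C7 drops to a single bond, and N2-C1 rises to a double bond. The product carries a positive formal charge on N2 and a negative formal charge on N9, and C7 has become a stereocentre.

That much is certain from the drawing. Everything else has to be reasoned, and the reasoning has to be tested item by item. The forecaster reasoned that C7 would attack C6 while N9 left with the electrons of its bond. It reasoned that the product would be a poorly stabilised zwitterion, and that the transition state would lie late, close to that product. The forecaster argued that C6 would be a poor electrophile because its own amino substituents would donate into it. It also expected charge separation to accumulate along the path. The forecaster judged the barrier from those two concerns and committed to one figure. The forecaster expected C6-C7 to stay stretched at the transition state because the nucleophile would be only weakly activated. It expected N9-C6 to be elongated too, on the mistaken premise that C6 could not accept a further contact unless the leaving group moved off; a trigonal imine carbon can in principle add a nucleophile with that group still attached.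

What has to be known first? Whether any intermediate interrupts the way from one end to the other. The path runs in one stage.

How high, then, is that single climb? Energies are given in electronic energy at B3LYP-D3(BJ)/def2-SVP in the gas phase, unless something else is named, and a barrier is counted from the minimum at the reactant end of the path. For this step the calculation gives a 63.2 kcal/mol barrier in electronic energy above the minimum at the reactant end of the path at B3LYP-D3(BJ)/def2-SVP in the gas phase. The blind forecast of 35.0 kcal/mol for the barrier in electronic energy above the minimum at the reactant end of the path at B3LYP-D3(BJ)/def2-SVP in the gas phase came out 28.2 kcal/mol too low.

And where does the path end? Next comes a reaction energy of 17.7 kcal/mol in electronic energy between the minima at the two ends of the path at B3LYP-D3(BJ)/def2-SVP in the gas phase.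

The next thing to know is the geometry at the saddle point, beginning with the bond that breaks. The path opens with N9-C6 measuring 1.42 Å at the reactant end of the path, and then comes N9-C6 measuring 1.99 Å at the transition state. The forecast of 1.90 Å for N9-C6 came out 0.09 Å too short, which counts as a hit.

What about the bond that forms? The optimised structures have C6-C7 measuring 1.55 Å at the product end of the path and C6-C7 measuring 2.03 Å at the transition state. The forecast of 2.00 Å for C6-C7 came out 0.03 Å too short, which counts as a hit.

Lengths alone leave open how far each bond has changed in character, and that needs a second measure. By bond order is meant the Wiberg bond order in the IAO basis, by charge the IAO charge. The saddle point has a C6-C7 bond order of 0.45 at the transition state and an N9-C6 bond order of 0.43. Around C1 the same structure carries a C1-C7 bond order of 1.30 and an N2-C1 bond order of 1.33.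

What happens on the departing nitrogen? The path opens with 0.00 e on N9 at the reactant end of the path and reaches -0.18 e on N9 at the transition state. The carbon that changes partners goes from 0.34 e on C6 at the reactant end of the path to 0.26 e on C6 at the transition state.

One question remains: where on the way from reactant to product does the saddle point stand? C6-C7 has made 49% of its change in bond order, and N9-C6 has made 58% of its change in bond order. The two forming and breaking bonds have made 53% of their change in bond order on average. The blind forecast that the transition state would be late does not hold: the saddle point is central.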